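The question is how high the barrier of the step below comes out at three levels of theory, and how far those numbers lie apart.

The step as drawn is `C=C[C:6]#[N+:2][O-:3].c1csc([CH:7]=[O:4])c1>>C=C[C:6]1=[N:2][O:3][C@@H:7](c2cccs2)[O:4]1`. On the left, C6 carries the vinyl group and is triply bonded to N2, which is bonded to O3. N2 bears the positive formal charge and O3 the negative one. In the other molecule, C7 and O4 make up the carbonyl group of the aldehyde, and C7 is attached to the thiophene ring at a ring carbon next to sulfur.

As drawn, from left to right, this step is a 1,3-dipolar cycloaddition of a nitrile oxide to a carbonyl group.

Two bonds form, C6-O4 and O3-C7. O4-C7 drops to a single bond, and C6-N2 is drawn as a double bond on the right. In the product, C6, N2, O3, C7 and O4 make up a ring of five atoms, and C7 still carries the thiophene ring. At the saddle point, the reacting atoms form a ring of five atoms.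

That saddle point and the minima on both sides were optimised at B3LYP-D3(BJ)/def2-SVP in the gas phase. The other two levels, B3LYP-D3(BJ)/6-31G(d) and M06-2X/6-311+G(d,p), are single points on those geometries. What barrier does each level give for this saddle point, and how far does each stand from the geometry's own level?

Throughout, energies are given in electronic energy at B3LYP-D3(BJ)/def2-SVP in the gas phase and a barrier is counted from the separated molecules, unless something else is named. The geometry's own level gives a barrier that comes to 9.1 kcal/mol in electronic energy above the separated molecules at B3LYP-D3(BJ)/def2-SVP in the gas phase. Next in line comes a barrier that comes to 7.9 kcal/mol in electronic energy above the separated molecules at B3LYP-D3(BJ)/6-31G(d)//B3LYP-D3(BJ)/def2-SVP in the gas phase. The third level gives a barrier that comes to 14.3 kcal/mol in electronic energy above the separated molecules at M06-2X/6-311+G(d,p)//B3LYP-D3(BJ)/def2-SVP in the gas phase.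

What separates the two ends of the step? The geometry's own level gives a -27.6 kcal/mol reaction energy in electronic energy between the separate, relaxed molecules of the two sides at B3LYP-D3(BJ)/def2-SVP in the gas phase. The second level gives a -31.0 kcal/mol reaction energy in electronic energy between the separate, relaxed molecules of the two sides at B3LYP-D3(BJ)/6-31G(d)//B3LYP-D3(BJ)/def2-SVP in the gas phase. The third gives a -34.8 kcal/mol reaction energy in electronic energy between the separate, relaxed molecules of the two sides at M06-2X/6-311+G(d,p)//B3LYP-D3(BJ)/def2-SVP in the gas phase.

Now the barrier again, measured against the geometry's own level, with the levels in the same order. In electronic energy in the gas phase, the change from B3LYP-D3(BJ)/def2-SVP to B3LYP-D3(BJ)/6-31G(d)//B3LYP-D3(BJ)/def2-SVP lowers the barrier, counted from the separated molecules, by 1.2 kcal/mol. For the third level, in electronic energy in the gas phase, the change from B3LYP-D3(BJ)/def2-SVP to M06-2X/6-311+G(d,p)//B3LYP-D3(BJ)/def2-SVP raises the barrier, counted from the separated molecules, by 5.2 kcal/mol.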